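The ring in which the bonds change has five atoms at the saddle point of `CC(=O)[C:3]#[N+:4][O-:9].CS[C:7]#[C:2]C>>CS[c:7]1[o:9][n:4][c:3](C(C)=O)[c:2]1C`: C3, N4 and O9 from one partner, C7 and C2 from the other.

What does each partner bring to it? One partner, `CC(=O)[C:3]#[N+:4][O-:9]`, brings a chain of three atoms. C3 is triply bonded to N4, and N4 is singly bonded to O9. N4 carries a formal positive charge, O9 a formal negative one, and an acetyl group stands on C3. The other partner, `C[C:2]#[C:7]SC`, is an alkyne. C7 and C2 are joined by a triple bond, a methylthio group stands on C7, and a methyl group stands on C2.

Which end meets which? C3 and O9 are the two ends of the chain, and C7 and C2 are the two ends of the triple bond. As drawn in `CS[c:7]1[o:9][n:4][c:3](C(C)=O)[c:2]1C`, C3 is joined to C2 and O9 is joined to C7. The acetyl group and the methyl group therefore stand on neighbouring ring carbons, and the methylthio group stands on the carbon bonded to oxygen.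

What becomes of the bonds? Two bonds form: C3-C2 and O9-C7. C3-N4 drops to a double bond, and C2-C7 drops to a double bond. N4 and O9 stay joined, and the drawing of the product carries formal charges on neither of them. Nothing leaves: the product holds every atom of both partners, and its ring as drawn has five atoms. The acetyl, methyl and methylthio groups stay on the carbons that carried them.

No structure was relaxed in a solvent: each number there rests on single points at the gas-phase geometries and is set against the gas phase; energies are electronic, at B3LYP-D3(BJ)/def2-SVP, the barrier counted from the complex of the two partners; 0.5 kcal/mol or less counts as about the same.

The calculation gives this step a barrier of 15.2 kcal/mol in the gas phase.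

For acetonitrile, the conductor-like model lowers the barrier by 0.6 kcal/mol; SMD lowers it by 0.1 kcal/mol: the second counts as about the same as in the gas phase.

For toluene, the conductor-like model lowers the barrier by 0.3 kcal/mol; SMD raises it by 0.1 kcal/mol: both count as about the same as in the gas phase.

Between the two solvents in the conductor-like model the barrier differs by 0.3 kcal/mol, which counts as about the same.

Charges are IAO charges.

The labelled atoms are C3, N4 and O9 of the chain and C7 and C2 of the triple bond as drawn; C3-C2 and O9-C7 form at them, and C3-N4 and C2-C7 drop to double bonds.

Signs aside, the labelled atoms bear 0.19 e less charge at the transition state than at the reactant end of the path.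

In every 100 steps computed alike whose labelled atoms bear over 0.10 e less charge, signs aside, at the transition state, acetonitrile in the conductor-like model lowers the barrier in 31, raises it in 33 and leaves it about the same in 36: this step belongs to the 31 with the lower barrier; in SMD acetonitrile leaves this step's barrier about the same.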